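Exam question: follow the step `C[C:7]#[N+:9][CH2-:2].CCO[C:4]1=[CH:1]CCC1>>CCO[C@:4]12CCC[C@H:1]1[C:7](C)=[N:9][CH2:2]2` along its path from the reactant end to the product end, and say where the transition state lies and how high it stands.

Answer. At the reactant end there are two separate molecules, and neither C7-C1 nor C2-C4 is drawn there. The first molecule is `[CH2-:2][N+:9]#[C:7]C`, a chain of four heavy atoms. Its methyl group is bonded to C7, and C7 is joined by a triple bond to N9, which bears the formal positive charge. N9 is bonded to C2, a methylene end that bears the formal negative charge. The second molecule is `CCO[C:4]1=[CH:1]CCC1`, a five-membered ring of carbon atoms with an ethoxy group on it. The ethoxy oxygen is bonded to C4, C4 is joined by a double bond to C1, and C1 carries one hydrogen. The three remaining ring atoms are methylene groups.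

As drawn, from left to right, this step is a 1,3-dipolar cycloaddition of a nitrile ylide to an alkene.

The product as drawn is `CCO[C@:4]12CCC[C@H:1]1[C:7](C)=[N:9][CH2:2]2`, with two five-membered rings. Two bonds form, C7-C1 and C2-C4. C1-C4 drops to a single bond. In the product, C7 is bonded to C1, to its methyl group and, by a double bond, to N9. C4 is bonded to the ethoxy oxygen, to C2, to C1 and to a ring methylene group. N9 and C2 carry no formal charge there.

The path itself is a matter for the calculation. The level is B3LYP-D3(BJ)/def2-SVP in the gas phase, the energies are given in electronic energy and a barrier is counted from the complex of the two partners, unless something else is named. The charges are IAO charges and the bond orders are of Wiberg's kind, in the IAO basis.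

Where does the transition state lie? The transition state lies at 33% of the stretch of the path in which the bonds change. Take the atom pairs C7 and C1, C2 and C4: 33% of the way along the stretch of the path in which the bonds change, the electronic energy at B3LYP-D3(BJ)/def2-SVP in the gas phase lies 16.6 kcal/mol above the complex of the two partners; C7-C1 measures 2.40 Å (bond order 0.24), C2-C4 measures 2.44 Å (0.25).

How high is the barrier? The climb comes out as a 16.6 kcal/mol barrier above the complex of the two partners, in electronic energy at B3LYP-D3(BJ)/def2-SVP in the gas phase. Beside it stands a 17.9 kcal/mol barrier above the complex of the two partners, in electronic energy at ωB97M-V/def2-TZVP//B3LYP-D3(BJ)/def2-SVP in the gas phase.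

How far have the two forming bonds come at the transition state? The two forming bonds have made 25% of their change in bond order at the transition state, on average: by that measure (under 40% early, over 60% late) it is early; where it lies on the way, in per cent of the stretch, is another measure. The path runs in one stage.

Then look at C7-C1 and C2-C4: 99% of the way along the stretch of the path in which the bonds change, the electronic energy at B3LYP-D3(BJ)/def2-SVP in the gas phase lies 40.7 kcal/mol below the complex of the two partners; C7-C1 measures 1.73 Å (bond order 0.91), C2-C4 measures 1.65 Å (0.92).

At 99% of that stretch the path is not yet at its end: the energy there lies 17.2 kcal/mol above the minimum at the product end of the path. The calculation gives a reaction energy of -57.9 kcal/mol between the minima at the two ends of the path, in electronic energy at B3LYP-D3(BJ)/def2-SVP in the gas phase. On the same geometries the more reliable ωB97M-V/def2-TZVP gives this step a reaction energy of -67.2 kcal/mol.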